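Two molecules, `C=CN` and `N/C=C\O`, exchange two hydrogen atoms in the step `C=[CH:5][NH2:8].N/[CH:6]=[CH:2]\O>>C=[C:5]=[NH:8].N[CH2:6][CH2:2]O`. How high is the barrier, and which of C6-H8 and C5-H5 has come further at the transition state? On the convention of the answer: barriers are counted from the separate reactants, each as the data set optimised it on its own; unless something else is named they are given in electronic energy, in the gas phase, at B3LYP-D3/TZVP. The energies are the RGD1 data set's own, at B3LYP-D3/TZVP; the set assigned the saddle point to this reaction with a trained classifier and reports no path followed from it at a DFT level; bond orders and charges are ours, at B3LYP-D3(BJ)/def2-SVP on the data set's geometries.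

Which bonds change? In the reactant `C=[CH:5][NH2:8]`, H8 is bonded to N8 and H5 to C5. In the product `N[CH2:6][CH2:2]O`, the former H8 is bonded to C6 and the former H5 to C2. So N8-H8 breaks and C6-H8 forms, while C5-H5 breaks and C2-H5 forms. In the drawn structures N8-C5 rises to a double bond, and C2-C6 drops to a single bond. The first reactant has given up two hydrogen atoms to the carbon-carbon double bond of the second.

What shape does the saddle point have? The atoms N8, H8, C6, C2, H5 and C5 can be read round in a closed loop, so the reacting atoms form a ring of six, with four partial bonds to hydrogen in it.

How high should the barrier be? The forecaster reasoned that the cost would lie mainly in moving two hydrogen atoms at once with four partial bonds in one ring. It reasoned that breaking a bond to hydrogen at a vinylic carbon should be demanding, and that the bond from nitrogen to hydrogen should give more easily.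

The calculation gives a barrier of 55.4 kcal/mol in electronic energy at B3LYP-D3/TZVP in the gas phase (above the separate reactants, each as the data set optimised it on its own). On the height of the climb, the blind forecast of 45.0 kcal/mol for the barrier in electronic energy at B3LYP-D3/TZVP in the gas phase (above the separate reactants, each as the data set optimised it on its own) came out 10.4 kcal/mol too low.

What does the other direction look like? For the balance of the two sides the calculation gives a reaction energy of 7.0 kcal/mol in electronic energy at B3LYP-D3/TZVP in the gas phase (between the molecules of the two sides, each as the data set optimised it on its own). For the way back it gives a reverse barrier of 48.4 kcal/mol in electronic energy at B3LYP-D3/TZVP in the gas phase (above the separate products, each as the data set optimised it on its own).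

How long are the partial bonds? The forecaster expected the two transfers to be fairly synchronous but not identical. It reasoned that the breaking C5-H5 should be stretched slightly beyond the forming C6-H8, because the bond from nitrogen to hydrogen would break more readily than the one from carbon.

At the saddle point the calculation shows C2-H5 at 1.44 Å and C6-H8 at 1.24 Å and C5-H5 at 1.28 Å and N8-H8 at 1.48 Å at the transition state. For the forming bond, the forecast of 1.38 Å for C6-H8 came out 0.14 Å too long, which counts as a hit. For the breaking bond, the forecast of 1.42 Å for C5-H5 came out 0.14 Å too long, which counts as a hit.

How far has each bond come? A scale is needed here: by bond order is meant the Wiberg bond order in the IAO basis, by charge the IAO charge, at B3LYP-D3(BJ)/def2-SVP on the data set's geometries. The calculation gives a C6-H8 bond order of 0.61 at the transition state and a C5-H5 bond order of 0.53. As shares of the whole change, C6-H8 has made 64% of its change in bond order, and C5-H5 has made 43% of its change in bond order. The other two bonds to hydrogen have shares of their own: N8-H8 has made 65% of its change in bond order, and C2-H5 has made 42% of its change in bond order. The heavy-atom frame of the ring shows an N8-C5 bond order of 1.49 and a C2-C6 bond order of 1.19.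

Where does the saddle point stand between the two sides? Over the ring, the four forming and breaking bonds have made 54% of their change in bond order on average, and the transition state is central. The evenness of the four changes is expressed by a synchronicity of 0.86 at the transition state.

The answer: a barrier of 55.4 kcal/mol in electronic energy at B3LYP-D3/TZVP in the gas phase (above the separate reactants, each as the data set optimised it on its own); C6-H8 further along than C5-H5 at the transition state. A second calculation, at the more reliable ωB97M-V/def2-TZVP//B3LYP-D3(BJ)/def2-SVP and with each molecule at its lowest located minimum, gives this step a forward barrier of 63.7 kcal/mol.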